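Notes to self on one step: `O(C/C(C)=C/CC/C(C)=C/CO)C[CH:7]=[CH2:6].c1cc(ccc1[C:5]#[N+:9][O-:4])F>>c1cc(ccc1F)[C:5]1[CH2:6][C@H:7](COC/C(=C/CC/C(=C/CO)C)C)[O:4][N:9]=1`.

The forecaster thought that the nitrile oxide would add across the terminal double bond at the allyl ether end of the substrate. The forecaster saw the structures, the bonds that change, the method and the questions, and no number.

Reading the labels: in the substrate, C6 and C7 are the two carbons of the terminal double bond, and C7 carries the methylene group of the ether. In the fluorophenyl nitrile oxide, C5 bears the aryl ring, C5 is bonded to N9, and N9 is bonded to O4. In the product, C6-C5 and C7-O4 are new bonds, C6-C7 drops to a single bond and C5-N9 drops from a triple to a double bond. The product carries a five-membered ring holding one nitrogen and one oxygen.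

On the height of the barrier, the forecaster judged that the mildly electron-withdrawing alkoxymethyl group would leave the alkene neither strongly activated nor deactivated. It reasoned that the dipole should be reactive because its linear unit would bend easily and would gain a great deal on forming the ring. The forecaster expected the para fluorine to have only a modest electronic effect. The forecaster pictured the intrinsic barrier of simple partners as its reference. It expected substitution on the alkene and aryl conjugation on the dipole to bring that figure down somewhat. It argued that attractive contacts from the large substrate should bring it down a little more.

For the geometry, the forecaster expected both forming bonds to be long at the saddle point. It reasoned that the unhindered terminal carbon C6 should bond to C5 ahead of the other bond. It expected the bond from O4 to the more hindered carbon C7 to be the looser one.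

This is a cycloaddition of a nitrile oxide to a terminal alkene.

Behind both energies and geometries stands the neural network potential OrbMol v2. The potential mimics ωB97M-V/def2-TZVPD. A small network trained on similar steps at the potential's target DFT level corrected both geometries and energies.

For the energies, counting starts at the isolated molecules, in gas-phase electronic energy.

Over the whole step there is an energy of reaction of -49.8 kcal/mol between the separated, relaxed molecules of the two sides.

For the climb, the computation finds an activation barrier of 11.6 kcal/mol; the blind forecast of 10.0 kcal/mol for the barrier lies 1.6 kcal/mol under the calculated value. The path was traced from one initial conformer.

Now the saddle point itself, where charges and Wiberg bond orders are from GFN2-xTB.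

The two new bonds appear there as C6-C5 with a bond order of 0.26 at the saddle point and C7-O4 with a bond order of 0.19.

Beside them stand C6-C7 with a bond order of 1.69, C5-N9 with a bond order of 2.07 and N9-O4 with a bond order of 1.38.

On the charges, the substrate has given up electron density at the transition state, and the fluorophenyl nitrile oxide has taken up electron density at the transition state.

For the distances, the product has C6-C5 at 1.51 Å at the path's product end and a C7-O4 distance of 1.45 Å at the product end.

The carbon-carbon contact in the optimised saddle point comes with C6-C5 at 2.18 Å at the saddle point; the forecast of 2.24 Å for C6-C5 is 0.06 Å longer than the calculated value.

The carbon-oxygen contact comes with C7-O4 at 2.26 Å at the transition state; the forecast of 2.43 Å for C7-O4 is 0.17 Å longer than the calculated value.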